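`FC(F)(F)c1ccc([CH2:8][C:4](=[O:7])[N-:2][Cl:6])cc1`

Trust nothing that the drawing does not show. On the left stands an anion: N2 carries the formal negative charge and also the chlorine atom Cl6. N2 is bonded to the carbonyl carbon C4, which holds O7 by a double bond. C4 is bonded to the methylene carbon C8, and C8 sits on a benzene ring with a trifluoromethyl group para to it. C4 stands between C8 and N2, so these two atoms start out unbonded.

The reaction as drawn is `FC(F)(F)c1ccc([CH2:8][C:4](=[O:7])[N-:2][Cl:6])cc1>>FC(F)(F)c1ccc([CH2:8][N:2]=[C:4]=[O:7])cc1.[Cl-:6]`. As drawn, from left to right, this step is a Hofmann rearrangement of an N-haloamide anion to an isocyanate and a halide ion.

Read the two sides against each other: C8-N2 forms, C8-C4 breaks and N2-Cl6 breaks. C4-N2 rises to a double bond. On the right, N2 stands between C8 and C4, C4 still holds O7 by a double bond, and Cl6 stands alone as a chloride ion. The ring and its trifluoromethyl group are drawn alike on both sides. Two of the three bonds that form or break meet at N2, and two meet at C8.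

Conventions come before any number. Energies are given in electronic energy at B3LYP-D3(BJ)/ma-def2-SVP (with p functions on hydrogen) in a conductor-like polarizable continuum model of water, unless something else is named, and a barrier is counted from the minimum at the reactant end of the path; the geometries were optimised in that medium too. The charges are IAO charges and the bond orders are of Wiberg's kind, in the IAO basis.

Start with N2, the atom at which C8-N2 forms and N2-Cl6 breaks. How far does it stand from C8 and from Cl6, and how long is C8-C4 at that point? At 25% of the stretch of the path in which the bonds change the electronic energy at B3LYP-D3(BJ)/ma-def2-SVP (with p functions on hydrogen) in a conductor-like polarizable continuum model of water is 12.3 kcal/mol above the minimum at the reactant end of the path, with C8-N2 at 2.20 Å (bond order 0.13), C8-C4 at 1.65 Å (0.73), N2-Cl6 at 2.29 Å (0.56).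

Where, on this stretch, does the transition state lie? The transition state comes at 37% of the stretch of the path in which the bonds change. How high does it stand? The calculation gives a barrier of 14.7 kcal/mol in electronic energy above the minimum at the reactant end of the path at B3LYP-D3(BJ)/ma-def2-SVP (with p functions on hydrogen) in a conductor-like polarizable continuum model of water. Right beside it stands a barrier of 22.1 kcal/mol in electronic energy above the minimum at the reactant end of the path at ωB97M-V/def2-TZVP//B3LYP-D3(BJ)/ma-def2-SVP (with p functions on hydrogen) in a conductor-like polarizable continuum model of water.

How much of the bond change has happened at that saddle point? The three forming and breaking bonds have made 44% of their change in bond order at the transition state, on average: by that measure (under 40% early, over 60% late) it is central; where it lies on the way, in per cent of the stretch, is another measure. Which is further along there, N2-Cl6 or C8-N2? At the transition state, N2-Cl6 is further along than C8-N2. And C8-C4, set against N2-Cl6? At the transition state, C8-C4 is less advanced than N2-Cl6.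

Do the two bonds at N2 change together or one after the other? Along the path N2-Cl6 changes before C8-N2. At what point does each of the three bonds reach half of its change? N2-Cl6 reaches half of its change at 30% of the stretch of the path in which the bonds change; C8-C4 reaches half of its change at 42% of that stretch; C8-N2 reaches half of its change at 56% of that stretch. The path has a single stage.

Look once more at C8, N2 and Cl6. What is left of C8-C4 and N2-Cl6, and what stands of C8-N2? At 99% of the stretch of the path in which the bonds change the electronic energy at B3LYP-D3(BJ)/ma-def2-SVP (with p functions on hydrogen) in a conductor-like polarizable continuum model of water is 25.5 kcal/mol below the minimum at the reactant end of the path, with C8-N2 at 1.52 Å (bond order 0.88), C8-C4 at 2.17 Å (0.05), N2-Cl6 at 3.11 Å (0.01). The point at 99% of that stretch is not the path's end: its energy stands 16.9 kcal/mol above the minimum at the product end of the path. The step as a whole has a reaction energy in electronic energy between the minima at the two ends of the path at B3LYP-D3(BJ)/ma-def2-SVP (with p functions on hydrogen) in a conductor-like polarizable continuum model of water that comes to -42.4 kcal/mol. On the same geometries the more reliable ωB97M-V/def2-TZVP gives this step a reaction energy of -35.4 kcal/mol.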